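`FC(F)[CH2:1][OH:4].C[N:2]=[CH2:6]>>FC(F)[CH:1]=[O:4].C[NH:2][CH3:6]`

`Fc1cc(F)cc([CH2:1][OH:4])c1.C[N:2]=[CH2:6]>>Fc1cc(F)cc([CH:1]=[O:4])c1.C[NH:2][CH3:6]`

The two reactions drawn here belong to one class: read from left to right, each is an uncatalysed transfer of two hydrogens from an alcohol to an imine.

The single change between the two structures is the group on C1: a difluoromethyl group in the difluoromethyl member, a 3,5-difluorophenyl ring in the 3,5-difluorophenyl member. In the difluoromethyl member the alcohol is a two-carbon chain, with the hydroxyl oxygen O4 on C1 and two fluorines on the neighbouring carbon. In the 3,5-difluorophenyl member the alcohol is a benzyl alcohol, with its two ring fluorines each meta to the ring carbon that holds C1. The partner in both is a small imine: N2 carries a methyl group and is double-bonded to the methylene carbon C6. At the bench I would read the drawing like this. H1 moves from C1 to C6, H4 moves from O4 to N2. H1-C1 and O4-H4 break; H1-C6 and H4-N2 form. C1-O4 rises to a double bond, and C6-N2 drops to a single bond. The changed group is bonded directly to C1, the carbon that gives up H1 and ends as the carbonyl carbon. Its fluorines stand on no reacting atom. Each member gives the aldehyde of its alcohol, and the imine ends as dimethylamine.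

No lower barrier is named where the two lie within 1.0 kcal/mol; a barrier means, for both members, the height above the separated molecules; all barriers here come from one level, B3LYP-D3(BJ)/def2-SVP, in the gas phase; no structure is optimised anew for the other kind of energy: geometries and harmonic frequencies are those of B3LYP-D3(BJ)/def2-SVP; the zero-point-corrected energy is the electronic energy plus the zero-point energy of the harmonic vibrations.

The barriers in electronic energy are 17.2 kcal/mol for the difluoromethyl member and 15.4 kcal/mol for the 3,5-difluorophenyl member; between the two lies a gap of 1.8 kcal/mol, the 3,5-difluorophenyl member being the lower.

In the zero-point-corrected energy the barrier is 15.8 kcal/mol for the difluoromethyl member and 13.4 kcal/mol for the 3,5-difluorophenyl member: the 3,5-difluorophenyl member has the lower barrier, by 2.4 kcal/mol.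

Between electronic energy and the zero-point-corrected energy the two barriers move by -1.4 kcal/mol (the difluoromethyl member) and -2.0 kcal/mol (the 3,5-difluorophenyl member); the gap between the two, counted as the 3,5-difluorophenyl member's barrier less the difluoromethyl member's, changes from -1.8 kcal/mol to -2.4 kcal/mol, by 0.6 kcal/mol.

With 192 pairs of 189 reactions of this class counted, a gap moves by 0.2 kcal/mol in the median where a barrier moves by 1.6 kcal/mol (sizes alone), and by 0.6 kcal/mol or less in eight pairs of ten; the order that is called in electronic energy, in 103 pairs, stands in the zero-point-corrected energy in 94, is turned round in none and is too close to call in 9; this pair is one of those counted.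

Should a further pair of this class come up, the gap in the zero-point-corrected energy is usually found within 0.6 kcal/mol of the gap in electronic energy; a barrier by itself moves by 1.6 kcal/mol in the median, at least twice as far as a gap (0.2 kcal/mol); these numbers are on the change of the kind of energy alone, not on how true the harmonic treatment is.

Worked on this pair: a move of 0.6 kcal/mol, within the allowance of 0.6 kcal/mol; the order of the two holds, with the 3,5-difluorophenyl member the lower in electronic energy as in the zero-point-corrected energy.

How often such an estimate holds was counted on some computed cases of the class; for further cases it may hold less often.

Outside that comparison, on the same geometries, the more reliable ωB97M-V/def2-TZVP gives electronic barriers of 28.4 kcal/mol for the difluoromethyl member and 26.2 kcal/mol for the 3,5-difluorophenyl member.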